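`COC(=O)O[C:5]1=[CH:8][C@H:6](c2ccccc2)[N:9]=[N:3][CH2:2]1>>COC(=O)O[C:5](/[CH:8]=[CH:6]\c1ccccc1)=[CH2:2].[N:9]#[N:3]`

`O=C[C:5]1=[CH:8][C@H:6](c2ccccc2)[N:9]=[N:3][CH2:2]1>>O=C[C:5](/[CH:8]=[CH:6]\c1ccccc1)=[CH2:2].[N:9]#[N:3]`

The pair shown is made of two reactions of a single class: from left to right as drawn, a retro-Diels-Alder loss of dinitrogen from a 3,6-dihydropyridazine to a diene each time.

The single change between the two structures is the group on C5: the methoxycarbonyloxy member carries a methoxycarbonyloxy group there, bonded through its singly bonded oxygen, and the formyl member carries a formyl group, bonded through its carbonyl carbon. The left-hand side of each reaction is one molecule with a six-membered ring. Its ring atoms run C5, C8, C6, N9, N3, C2 and back to C5. The right-hand side of each reaction is two molecules: an open-chain diene and dinitrogen. In both reactions, C6-N9 breaks and C2-N3 breaks, and the ring is open at these two places. N3-N9, drawn double on the left, is drawn triple on the right, and these two nitrogen atoms make up the dinitrogen. C5-C2 rises to a double bond, C6-C8 rises to a double bond, and C8-C5 drops to a single bond. The carbon chain of the diene reads C2, C5, C8, C6, with C2 as its methylene end. On the left-hand side, the changed group sits on C5, one end of the ring double bond C8-C5. On the right-hand side, it sits on C5 as an inner carbon of the diene, between C2 and C8. C5 is itself an atom whose bonds change, next to C2 of the broken C2-N3 bond and two bonds away from C6 of the broken C6-N9 bond.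

Reactants and products keep their gas-phase structures, and the solvent model is applied to these in a single-point calculation; which member has the lower, that is the more negative, reaction energy is said only for differences above 1.0 kcal/mol; both reaction energies are defined alike: the difference between the separate, relaxed molecules of the two sides, with the left-hand side subtracted; the level B3LYP-D3(BJ)/def2-SVP and electronic energy are common to the four reaction energies. In the gas phase, -32.3 kcal/mol is computed as the reaction energy of the methoxycarbonyloxy member, -30.8 kcal/mol as that of the formyl member; the two differ by 1.5 kcal/mol, with the methoxycarbonyloxy member the lower. For the reaction energy in a conductor-like polarizable continuum model of toluene the calculation returns -31.3 kcal/mol for the methoxycarbonyloxy member and -29.0 kcal/mol for the formyl member, so that the methoxycarbonyloxy member lies 2.3 kcal/mol lower. Subtracting the methoxycarbonyloxy member's reaction energy from the formyl member's gives the energy of a formal exchange: the formyl member's reaction forwards, the methoxycarbonyloxy member's backwards. From the gas phase to the conductor-like model of toluene, +1.0 kcal/mol is the shift of the methoxycarbonyloxy member's reaction energy and +1.8 kcal/mol that of the formyl member's; the difference reads +1.5 kcal/mol in the gas phase and +2.3 kcal/mol in the conductor-like model of toluene and so changes by 0.8 kcal/mol. From 253 reactions of this class 315 pairs were formed and counted: a reaction energy shifts by 1.7 kcal/mol in the median, a difference by 0.2 kcal/mol (sizes only); eight in ten differences change by 0.4 kcal/mol at most; 240 pairs can be ranked in the gas phase, and in the conductor-like model of toluene the ranking is unchanged in 233, reversed in none and lost, as too close, in 7; this pair was itself counted. Given a further pair from this class, take the difference as it stands in the gas phase and use that value in the conductor-like model of toluene: eight pairs out of ten stay within 0.4 kcal/mol; the ranking is kept in 233 of 240 ranked pairs; the 0.2 kcal/mol of a difference compares with 1.7 kcal/mol for a reaction energy on its own: at least double; agreement between the two settings is counted; the accuracy of the continuum model is a separate matter. This pair's own difference changes by 0.8 kcal/mol between the two settings, outside the rule's 0.4 kcal/mol; the ranking is the same both times: the methoxycarbonyloxy member lies lower in the gas phase and in the conductor-like model of toluene.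

How often such an estimate holds was counted on some computed cases of the class; for further cases it may hold less often.

With the geometries unchanged, a better level, ωB97M-V/def2-TZVP, gives gas-phase reaction energies of -36.2 kcal/mol for the methoxycarbonyloxy member and -35.9 kcal/mol for the formyl member. By those values the two reaction energies are too close to rank.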